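`CC(=O)OC[S:8]C.C1CC1[C:4](=[O:1])[O:6][OH:2]`

Groups first, straight off the drawing: S8 carries a methyl group and an acetoxymethyl group, and C4 carries a cyclopropyl group, a ring of three carbons, beside its doubly bonded O1 and the peroxy chain O6-O2-H2: `CC(=O)OC[S:8]C.C1CC1[C:4](=[O:1])[O:6][OH:2]>>CC(=O)OC[S@:8](C)=[O:2].C1CC1[C:4]([OH:1])=[O:6]`. As drawn, from left to right, this step is an oxidation of a sulfide or thiophene at sulfur by a peracid.

The sulfide `C[S:8]COC(C)=O` has two different carbon groups on sulfur: the methyl carbon on one side, and on the other a methylene carbon that also bears the acetate oxygen. That oxygen lies one carbon away from S8, and S8 has no bond to any oxygen as drawn. The peracid `[O:1]=[C:4]([O:6][OH:2])C1CC1` holds all the oxygens that take part: O1 double-bonded to C4, O6 single-bonded to C4 and to O2, and O2 bearing H2. O2 is the terminal oxygen of the chain, and it is the one that ends up on sulfur.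

S8-O2 forms and O2-O6 breaks, taking O2 off the peracid and onto the sulfur. O2-H2 breaks as well and H2-O1 forms, carrying the hydrogen from O2 over to O1, the carbonyl oxygen of the peracid. Within the carboxyl unit, O6-C4 rises to a double bond and C4-O1 drops to a single bond. No bond of the acetoxymethyl group or of the cyclopropyl ring changes.

In the products, `CC(=O)OC[S@:8](C)=[O:2]` and `[O:6]=[C:4]([OH:1])C1CC1`, S8 bears O2 beside its two carbon groups, drawn as a double bond with a defined configuration at sulfur. C4 bears O6 as its carbonyl oxygen and O1 with the former H2 as its hydroxyl group.

Barriers from the separated molecules, in electronic energy, in the gas phase, on geometries optimised at B3LYP-D3(BJ)/def2-SVP. The barrier of this step: 8.4 kcal/mol at B3LYP/def2-SVP; 2.2 kcal/mol at B3LYP-D3(BJ)/def2-SVP; the move, -6.2 kcal/mol. Of its class 68 steps are computed alike: for them that move has a median of -3.8 kcal/mol, and eight of ten lie between -5.6 kcal/mol and -3.2 kcal/mol: this step lies under the lower end of that span. Add the class's median to a barrier at B3LYP/def2-SVP: in eight of ten or more of these steps the sum lay within 1.8 kcal/mol of the barrier at B3LYP-D3(BJ)/def2-SVP; on a next step of the class allow for as much. This step's own sum, 4.6 kcal/mol, misses its barrier at B3LYP-D3(BJ)/def2-SVP by 2.4 kcal/mol: more than the allowance; with nothing added the two barriers lie 6.2 kcal/mol apart; this step is itself among the 68 steps counted.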